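Which bonds have to be made and broken in `CCC(=O)[C:11]1=[CH:3][CH2:8][CH:4]=[C:9](C)[CH2:7]1>>CCC(=O)[c:11]1[cH:3][cH:8][cH:4][c:9](C)[cH:7]1.[H][H]`? The step drawn here, read from left to right, is a loss of dihydrogen from a cyclohexa-1,4-diene to an arene.

H8-H7 forms. H8-C8 and C7-H7 break: H8 leaves C8, H7 leaves C7, and the dihydrogen `[H][H]` is the molecule that these two atoms make.

What is the reactant? `CCC(=O)[C:11]1=[CH:3][CH2:8][CH:4]=[C:9](C)[CH2:7]1` is a six-membered carbon ring, and its atoms run C11, C3, C8, C4, C9, C7. C3-C11 and C9-C4 are its two double bonds as drawn.

What sits at the reacting atoms? C8 and C7 are the two ring methylene carbons, each bearing two hydrogens, with C3 and C11 between them on one side of the ring and C4 and C9 on the other. C8 has C3 and C4 as neighbours, each with one hydrogen. C7 has C11 and C9 as neighbours: C11 bears the propanoyl group and C9 the methyl group.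

What comes out beside the dihydrogen? The arene `CCC(=O)c1cccc(C)c1` is an aryl ketone, with all six ring carbons in one benzene ring.

The barriers told here are electronic energies, all at B3LYP-D3(BJ)/def2-SVP; a solvent model enters by single points alone, on the geometries optimised in the gas phase; every barrier is taken from the reactant at its lowest located minimum. In a conductor-like polarizable continuum model of acetonitrile this step's barrier is 46.2 kcal/mol; in the SMD (solvation model based on density) continuum model of acetonitrile it is 46.5 kcal/mol, and the shift is +0.3 kcal/mol. Taking the 117 counted steps of the class together, the median of the shifts is +0.3 kcal/mol, and +0.2 kcal/mol to +0.3 kcal/mol is the span of eight in ten; this step, itself counted, lies at the upper edge of that span. Where a further step of this class comes in, the barrier in the conductor-like model of acetonitrile plus 0.3 kcal/mol serves as the estimate of the one in the SMD model of acetonitrile, plus or minus 0.1 kcal/mol (so far does the span reach from its median); the margin takes up the spread of the shift: how near a continuum model comes to a real solvent is another matter. Put to this step, the rule gives 46.2 kcal/mol plus 0.3 kcal/mol, or 46.5 kcal/mol: to the tenth the barrier computed in the SMD model of acetonitrile; without the 0.3 kcal/mol of the rule the gap is 0.3 kcal/mol.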